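`CN(N)C[CH:3]([OH:5])[CH2:7]C`

The carbon C3 carries four different substituents: the hydroxyl oxygen O5, the hydrogen H3, the methylene carbon C7 of an ethyl group, and a second methylene that leads to a nitrogen bearing a methyl group and an amino group. The step under discussion is drawn as `CN(N)C[CH:3]([OH:5])[CH2:7]C>>[H]/[O+:5]=[C-:3]/CN(C)N.C[CH3:7]`. Read from the two sides of that arrow, H3 passes from C3 to C7. C7-H3 forms, while C3-H3 and C3-C7 break, and the ethyl group leaves as ethane. The C3-O5 bond rises to a double bond, and the remaining fragment is drawn with a positive formal charge on O5 and a negative one on C3.

The saddle point and the minima on both sides were optimised at B3LYP-D3(BJ)/def2-SVP in the gas phase. At this saddle point, C3, H3 and C7 form a ring of three atoms, and C3-O5 lies outside it. Each of the other levels is a single point on those optimised geometries. How far does the barrier differ from level to level? How high does it stand at each? The discussion concerns this one saddle point, and it offers no ranking of the levels.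

The level is B3LYP-D3(BJ)/def2-SVP in the gas phase and the energies are given in electronic energy, unless something else is named; a barrier is counted from the minimum at the reactant end of the path. Three single-point levels enter the comparison, and the shifts come before the barriers. Going from B3LYP-D3(BJ)/def2-SVP to B3LYP/def2-SVP//B3LYP-D3(BJ)/def2-SVP, in electronic energy in the gas phase, moves the barrier, counted from the minimum at the reactant end of the path, by 0.0 kcal/mol, which counts as about the same. The remaining two levels carry another basis set in their names. Going from B3LYP-D3(BJ)/def2-SVP to M06-2X/def2-TZVP//B3LYP-D3(BJ)/def2-SVP, in electronic energy in the gas phase, raises the barrier, counted from the minimum at the reactant end of the path, by 6.3 kcal/mol. For the last of them, going from B3LYP-D3(BJ)/def2-SVP to ωB97M-V/def2-TZVP//B3LYP-D3(BJ)/def2-SVP, in electronic energy in the gas phase, raises the barrier, counted from the minimum at the reactant end of the path, by 5.6 kcal/mol.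

Now the barriers themselves. With the saddle point and the minima on both sides kept as optimised at B3LYP-D3(BJ)/def2-SVP, the barrier in electronic energy above the minimum at the reactant end of the path in the gas phase comes to 80.6 kcal/mol at B3LYP-D3(BJ)/def2-SVP, 80.7 kcal/mol at B3LYP/def2-SVP, 86.9 kcal/mol at M06-2X/def2-TZVP and 86.2 kcal/mol at ωB97M-V/def2-TZVP.

What does each level give for the two ends of the path? The geometry's own level comes first, and the step carries a reaction energy of 62.0 kcal/mol in electronic energy between the minima at the two ends of the path at B3LYP-D3(BJ)/def2-SVP in the gas phase. Next comes a reaction energy of 60.1 kcal/mol in electronic energy between the minima at the two ends of the path at B3LYP/def2-SVP//B3LYP-D3(BJ)/def2-SVP in the gas phase. The third value is a reaction energy of 63.2 kcal/mol in electronic energy between the minima at the two ends of the path at M06-2X/def2-TZVP//B3LYP-D3(BJ)/def2-SVP in the gas phase. The fourth is a reaction energy of 60.7 kcal/mol in electronic energy between the minima at the two ends of the path at ωB97M-V/def2-TZVP//B3LYP-D3(BJ)/def2-SVP in the gas phase.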